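`Clc1cccc(C[C:7]#[CH:2])c1.C[S:4][OH:1]`

The alkyne carbon C2 stands at the end of the chain and carries one hydrogen. Its neighbour C7 carries a methylene group, and that methylene group links C7 to a benzene ring with a chlorine atom in the meta position. In the other partner, S4 carries a methyl group and O1, and O1 carries H1. The reaction as drawn is `Clc1cccc(C[C:7]#[CH:2])c1.C[S:4][OH:1]>>C[S@@:4](/[CH:2]=[CH:7]/Cc1cccc(Cl)c1)=[O:1]`. The step drawn here, read from left to right, is a syn addition of a sulfenic acid to an alkyne over five centres, giving the vinyl sulfoxide. Comparing the two sides atom by atom, C7-H1 forms, C2-S4 forms and O1-H1 breaks. H1 thus passes from O1 to C7, and S4 ends up on C2, the carbon that keeps its own hydrogen. C7 and C2 each gain one new bond: C7 to H1, C2 to S4. C2 and C7 are joined by a triple bond on the left and by a double bond on the right. On the right, S4 carries O1 through a double bond, along with the methyl group and C2. C7 there carries the former H1 and the methylene group. The ring with its chlorine atom stands outside these changes. What the structures leave open is the course of these changes along the path.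

Throughout, unless something else is named, an energy here is an electronic energy at B3LYP-D3(BJ)/def2-SVP in the gas phase, and a barrier is counted from the complex of the two partners. The bond orders are of Wiberg's kind, in the IAO basis and the charges are IAO charges. The path has a single stage. Where on the way from the left side to the right does the transition state lie? 44% of the stretch of the path in which the bonds change lies before the transition state. The climb to it amounts to a 19.8 kcal/mol barrier above the complex of the two partners, in electronic energy at B3LYP-D3(BJ)/def2-SVP in the gas phase. Beside it stands a 22.8 kcal/mol barrier above the complex of the two partners, in electronic energy at ωB97M-V/def2-TZVP//B3LYP-D3(BJ)/def2-SVP in the gas phase. How far have the bond changes come at that point? Judged by how far the bond changes have come at the transition state, 40% on average (under 40% early, over 60% late), the transition state is central; the per cent of the stretch says where it lies on the way, which is another measure. The atoms to look at there are O1, H1 and C7, and then C2 and S4. In the calculation, 44% of the way along the stretch of the path in which the bonds change the electronic energy at B3LYP-D3(BJ)/def2-SVP in the gas phase lies 19.8 kcal/mol above the complex of the two partners; C7-H1 measures 1.45 Å (bond order 0.35), C2-S4 measures 2.35 Å (0.41), O1-H1 measures 1.16 Å (0.52).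

Do the two bonds at H1, O1-H1 and C7-H1, change together or one after the other? Along the path O1-H1 and C7-H1 change together. And how does C2-S4 run along the stretch? C2-S4 has made half of its change by 46% of the stretch of the path in which the bonds change. A second look goes to C7-H1, C2-S4 and O1-H1. 74% of the way along the stretch of the path in which the bonds change the electronic energy at B3LYP-D3(BJ)/def2-SVP in the gas phase lies 2.2 kcal/mol above the complex of the two partners; C7-H1 measures 1.11 Å (bond order 0.81), C2-S4 measures 2.08 Å (0.73), O1-H1 measures 1.71 Å (0.10). At 74% of that stretch the path is not yet at its end: the energy there lies 17.5 kcal/mol above the minimum at the product end of the path. The step has a reaction energy of -15.3 kcal/mol between the minima at the two ends of the path, in electronic energy at B3LYP-D3(BJ)/def2-SVP in the gas phase. A basis as small as def2-SVP describes oxidised sulfur poorly. This step's reaction energy is better taken from ωB97M-V/def2-TZVP, which on the same geometries gives -24.0 kcal/mol.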